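Take the structures before any energy: `CC(C)(C)O[C:9]1=[CH:2][CH2:8][S:3][CH:6]=[CH:4]1>>CC(C)(C)O/[C:9]([CH:2]=[CH2:8])=[CH:4]/[CH:6]=[S:3]`. On the left, a six-membered ring holds sulfur S3 between the saturated carbon C8, which carries two hydrogens, and C6, which carries one. The only substituent on the ring is a tert-butoxy group. Its oxygen is bonded to C9, and C9 stands between C2 and C4, two ring bonds from C8 on one side and two from C6 on the other. Comparing the two sides as drawn, S3-C8 breaks. C2-C9 drops to a single bond, and so does C4-C6. C8-C2 rises to a double bond, as do C9-C4 and S3-C6. The tert-butoxy group stays on C9 throughout.

As drawn, from left to right, this step is a six-electron ring opening of a 2H-thiopyran, in which the bond from sulfur to the saturated ring carbon breaks, to an open-chain thiocarbonyl compound with a cis middle double bond.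

The saddle point and the minima on both sides were optimised at B3LYP-D3(BJ)/def2-SVP, and each other level named below is a single point on those geometries. What has to be known? How high is the saddle point above the ring? How large is the energy between the two ends of the step? And how much of each number belongs to the level that produced it?

Unless something else is named, an energy here is an electronic energy at B3LYP-D3(BJ)/def2-SVP in the gas phase and a barrier is counted from the reactant at its lowest located minimum. The ring faces a barrier of 19.4 kcal/mol at B3LYP-D3(BJ)/def2-SVP in the gas phase, in electronic energy, above the reactant at its lowest located minimum. For the step as a whole, the calculation has a 9.0 kcal/mol reaction energy at B3LYP-D3(BJ)/def2-SVP in the gas phase, in electronic energy, between the reactant and the product, each at its lowest located minimum.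

Is the barrier tied to the basis set? Keeping the functional, the next single points give a barrier of 20.0 kcal/mol at B3LYP-D3(BJ)/def2-TZVP//B3LYP-D3(BJ)/def2-SVP in the gas phase, in electronic energy, above the reactant at its lowest located minimum. On those same structures, the step carries an 8.6 kcal/mol reaction energy at B3LYP-D3(BJ)/def2-TZVP//B3LYP-D3(BJ)/def2-SVP in the gas phase, in electronic energy, between the reactant and the product, each at its lowest located minimum. Going from B3LYP-D3(BJ)/def2-SVP to B3LYP-D3(BJ)/def2-TZVP//B3LYP-D3(BJ)/def2-SVP, in electronic energy in the gas phase, moves the barrier, counted from the reactant at its lowest located minimum, by 0.6 kcal/mol: the two values count as about the same.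

A further level bears the name of that functional, and a sceptic asks for it too. It yields a barrier of 18.4 kcal/mol at B3LYP/6-31G(d)//B3LYP-D3(BJ)/def2-SVP in the gas phase, in electronic energy, above the reactant at its lowest located minimum. The two ends of the step stand at a 5.7 kcal/mol reaction energy at B3LYP/6-31G(d)//B3LYP-D3(BJ)/def2-SVP in the gas phase, in electronic energy, between the reactant and the product, each at its lowest located minimum.

And if the functional itself is exchanged? A second functional on the original basis set brings a barrier of 23.4 kcal/mol at PBE0-D3(BJ)/def2-SVP//B3LYP-D3(BJ)/def2-SVP in the gas phase, in electronic energy, above the reactant at its lowest located minimum. With it comes a 13.8 kcal/mol reaction energy at PBE0-D3(BJ)/def2-SVP//B3LYP-D3(BJ)/def2-SVP in the gas phase, in electronic energy, between the reactant and the product, each at its lowest located minimum. Going from B3LYP-D3(BJ)/def2-SVP to PBE0-D3(BJ)/def2-SVP//B3LYP-D3(BJ)/def2-SVP, in electronic energy in the gas phase, raises the barrier, counted from the reactant at its lowest located minimum, by 4.0 kcal/mol.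

A third functional, on that basis set again, brings a barrier of 25.5 kcal/mol at ωB97X-D/def2-SVP//B3LYP-D3(BJ)/def2-SVP in the gas phase, in electronic energy, above the reactant at its lowest located minimum. The step then carries a 13.4 kcal/mol reaction energy at ωB97X-D/def2-SVP//B3LYP-D3(BJ)/def2-SVP in the gas phase, in electronic energy, between the reactant and the product, each at its lowest located minimum. Going from B3LYP-D3(BJ)/def2-SVP to ωB97X-D/def2-SVP//B3LYP-D3(BJ)/def2-SVP, in electronic energy in the gas phase, raises the barrier, counted from the reactant at its lowest located minimum, by 6.1 kcal/mol.

What remains is a level that exchanges functional and basis set at once. Here the ring faces a barrier of 26.2 kcal/mol at M06-2X/6-31G(d)//B3LYP-D3(BJ)/def2-SVP in the gas phase, in electronic energy, above the reactant at its lowest located minimum. The step carries a 13.4 kcal/mol reaction energy at M06-2X/6-31G(d)//B3LYP-D3(BJ)/def2-SVP in the gas phase, in electronic energy, between the reactant and the product, each at its lowest located minimum. Going from B3LYP-D3(BJ)/def2-SVP to M06-2X/6-31G(d)//B3LYP-D3(BJ)/def2-SVP, in electronic energy in the gas phase, raises the barrier, counted from the reactant at its lowest located minimum, by 6.8 kcal/mol.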